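`C[C@:5]1([N+](=O)[O-])[CH2:6][CH:2]=[N:3]1>>C/[C:5]([N+](=O)[O-])=[N:3]\[CH:2]=[CH2:6]`

`CC(=O)O[C@:5]1(C)[CH2:6][CH:2]=[N:3]1>>CC(=O)O/[C:5](C)=[N:3]/[CH:2]=[CH2:6]`

One class holds both reactions shown: taken from left to right as drawn, either one is a four-electron ring opening of a 1-azetine.

The left-hand side of both reactions is a four-membered ring of three carbons and one nitrogen, and the right-hand side is an open chain. Around the ring run C5, C6, C2 and N3, with a double bond between C2 and N3 and a methyl group on C5. On the right-hand side the chain runs C6, C2, N3, C5. C6-C5 breaks, and the ring is gone. C6-C2 rises to a double bond, N3-C5 rises to a double bond, and C2-N3 drops to a single bond. The one group changed from one member to the other stands on C5: the nitro member carries a nitro group, bonded through its nitrogen, and the acetoxy member an acetoxy group, bonded through an oxygen. On both sides this group sits directly on C5, itself an atom whose bonds change.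

The four reaction energies are electronic energies, computed for the gas phase; lower means further towards the negative; at 1.0 kcal/mol or less apart, two reaction energies are too close to call; both reaction energies are defined alike: the difference between the reactant and the product, each at its lowest located minimum, with the left-hand side subtracted; the same structures, those optimised at B3LYP-D3(BJ)/def2-SVP, are used at both levels.

The reaction energies at B3LYP-D3(BJ)/def2-SVP are -7.6 kcal/mol (the nitro member) and -10.4 kcal/mol (the acetoxy member): the acetoxy member is lower in reaction energy by 2.8 kcal/mol.

At ωB97M-V/def2-TZVP the reaction energy of the nitro member is -1.4 kcal/mol and that of the acetoxy member -4.7 kcal/mol; the difference comes to 3.3 kcal/mol, and the lower value belongs to the acetoxy member.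

On paper, the acetoxy member's reaction forwards and the nitro member's backwards add up to an exchange, whose energy is the acetoxy member's reaction energy less the nitro member's.

On going from B3LYP-D3(BJ)/def2-SVP to ωB97M-V/def2-TZVP the reaction energy of the nitro member shifts by +6.2 kcal/mol, the one of the acetoxy member by +5.7 kcal/mol; that takes the difference from -2.8 kcal/mol to -3.3 kcal/mol: a change of 0.5 kcal/mol.

For 399 pairs from 336 reactions of the class, the median sizes are 5.2 kcal/mol for the shift of a reaction energy and 0.8 kcal/mol for the change of a difference; in eight pairs out of ten the change stays at 1.6 kcal/mol or less; a lower member can be named at B3LYP-D3(BJ)/def2-SVP in 308 pairs: at ωB97M-V/def2-TZVP the same member is lower in 261, the other in none, and the call is too close in 47; this pair was itself counted.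

For one more pair from the class, take the difference as it stands at B3LYP-D3(BJ)/def2-SVP and use that value at ωB97M-V/def2-TZVP: eight pairs out of ten stay within 1.6 kcal/mol; in 261 of the 308 ranked pairs the lower member stays the same; the 0.8 kcal/mol of a difference compares with 5.2 kcal/mol for a reaction energy on its own: at least double; the 1.6 kcal/mol reflects how the differences scatter, not how accurate either level is.

This pair's own difference changes by 0.5 kcal/mol between the two settings, within the rule's 1.6 kcal/mol; the ranking is the same both times: the acetoxy member lies lower at B3LYP-D3(BJ)/def2-SVP and at ωB97M-V/def2-TZVP.

How often such an estimate holds was counted on some computed cases of the class; for further cases it may hold less often.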